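How high is the barrier of this step, and how far does that number differ from one level of theory to another?

Begin with the drawing, because everything starts there: `CCOC(=O)[C:8]#[N+:4][S-:5].Fc1cc(F)cc([C:9]#[N:1])c1>>CCOC(=O)[c:8]1[n:4][s:5][c:9](-c2cc(F)cc(F)c2)[n:1]1`. On the left, C8 carries the ethyl ester group and is triply bonded to N4. N4 bears a formal positive charge and is bonded to S5, which bears a formal negative charge. In the second molecule, C9 is triply bonded to N1 and carries a benzene ring with two fluorine atoms on it. Two bonds form, C8-N1 and S5-C9, so a five-membered ring closes from C8, N4, S5, C9 and N1. In that ring the ester group stays on C8 and the fluorinated benzene ring stays on C9.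

As drawn, from left to right, this step is a 1,3-dipolar cycloaddition of a nitrile sulfide to a cyano group.

The saddle point and the minima on both sides were optimised at B3LYP-D3(BJ)/def2-SVP, and every other level here is a single point on those structures. That leaves two open questions. How high is the barrier at each level? And by how much does each value differ from the one at the level of the geometry?

The setting, unless another is named: electronic energy, B3LYP-D3(BJ)/def2-SVP, the gas phase, with a barrier measured from the separated molecules.

Take the level of the geometry as the starting point: the calculation gives a barrier of 4.6 kcal/mol at B3LYP-D3(BJ)/def2-SVP in the gas phase, in electronic energy, above the separated molecules. The first single point yields a barrier of 11.7 kcal/mol at B3LYP/6-31G(d)//B3LYP-D3(BJ)/def2-SVP in the gas phase, in electronic energy, above the separated molecules. The second comes out as a barrier of 9.5 kcal/mol at M06-2X/6-311+G(d,p)//B3LYP-D3(BJ)/def2-SVP in the gas phase, in electronic energy, above the separated molecules. The remaining two levels share one basis set. The first of this pair has a barrier of 11.0 kcal/mol at ωB97X-D/def2-TZVP//B3LYP-D3(BJ)/def2-SVP in the gas phase, in electronic energy, above the separated molecules. Its partner has a barrier of 8.3 kcal/mol at ωB97M-V/def2-TZVP//B3LYP-D3(BJ)/def2-SVP in the gas phase, in electronic energy, above the separated molecules.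

What about the two ends of the path, reactants and product? Keep the levels in the same order. The level of the geometry yields a -55.3 kcal/mol reaction energy at B3LYP-D3(BJ)/def2-SVP in the gas phase, in electronic energy, between the separate, relaxed molecules of the two sides. Next stands a -47.6 kcal/mol reaction energy at B3LYP/6-31G(d)//B3LYP-D3(BJ)/def2-SVP in the gas phase, in electronic energy, between the separate, relaxed molecules of the two sides, and then comes a -56.0 kcal/mol reaction energy at M06-2X/6-311+G(d,p)//B3LYP-D3(BJ)/def2-SVP in the gas phase, in electronic energy, between the separate, relaxed molecules of the two sides. The pair with the shared basis set gives a -59.0 kcal/mol reaction energy at ωB97X-D/def2-TZVP//B3LYP-D3(BJ)/def2-SVP in the gas phase, in electronic energy, between the separate, relaxed molecules of the two sides, and then a -62.0 kcal/mol reaction energy at ωB97M-V/def2-TZVP//B3LYP-D3(BJ)/def2-SVP in the gas phase, in electronic energy, between the separate, relaxed molecules of the two sides.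

Now return to your second question and set each barrier against the level of the geometry, again in the same order. For the first single point, from B3LYP-D3(BJ)/def2-SVP to B3LYP/6-31G(d)//B3LYP-D3(BJ)/def2-SVP the barrier, counted from the separated molecules, rises by 7.1 kcal/mol; both barriers are in electronic energy in the gas phase. For the second, from B3LYP-D3(BJ)/def2-SVP to M06-2X/6-311+G(d,p)//B3LYP-D3(BJ)/def2-SVP the barrier, counted from the separated molecules, rises by 4.9 kcal/mol; both barriers are in electronic energy in the gas phase. Within the pair, from B3LYP-D3(BJ)/def2-SVP to ωB97X-D/def2-TZVP//B3LYP-D3(BJ)/def2-SVP the barrier, counted from the separated molecules, rises by 6.4 kcal/mol; both barriers are in electronic energy in the gas phase. And for its partner, from B3LYP-D3(BJ)/def2-SVP to ωB97M-V/def2-TZVP//B3LYP-D3(BJ)/def2-SVP the barrier, counted from the separated molecules, rises by 3.7 kcal/mol; both barriers are in electronic energy in the gas phase.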